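`[H]/N=[C:9](\N)[CH2:5][CH2:1][CH:3]=[O:7]`

Student: The same chain can fall apart in two ways here; what separates the two channels, and how high is each barrier?

Look at the drawing of the reactant, `[H]/N=[C:9](\N)[CH2:5][CH2:1][CH:3]=O`. C9 carries an imine nitrogen and an amino group. It is bonded to the methylene carbon C5, which is bonded to the methylene carbon C1, and C1 is bonded to the aldehyde carbon C3. In the labelling of channel 1, C3 bears the hydrogen H3 and the oxygen O7.

Both channels release ethene made of C1 and C5. In both, C5-C9 breaks and C1-C3 breaks, and C5-C1 rises to a double bond. In channel 2, written `[H]/N=[C:9](\N)[CH2:5][CH2:1][CH:3]=O>>[CH2:1]=[CH2:5].[H]/N=[C:9](\N)[CH:3]=O`, the bond C9-C3 forms, and the second product is `[H]/N=C(\N)C=O`. The reacting atoms of its transition state make a ring of four atoms. In channel 1, written `[H]/N=[C:9](\N)[CH2:5][CH2:1][CH:3]=[O:7]>>[O+:7]#[C-:3].[CH2:1]=[CH2:5].[H]/N=[CH:9]\N`, the bond C9-H3 forms, C3-H3 breaks, and C3-O7 rises to a triple bond. Carbon monoxide and `[H]/N=C\N` stand beside the ethene, and the ring at the transition state has five atoms.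

The forecaster reasoned that a migrating hydrogen could bridge two carbons with its one spherical orbital. It thought that a carbon bearing two nitrogens would have to pivot its bonding lobe inside a four-membered arrangement, and that the overlap for the new carbon-carbon bond would be poor. The forecaster argued that the amidine carbon should accept the hydrogen with little reorganisation, and that carbon monoxide would leave readily. The forecaster expected that channel 1 would have the lower barrier.

A word on conventions: unless something else is named, an energy here is an electronic energy at B3LYP-D3/TZVP in the gas phase, and a barrier is counted from the reactant as the data set optimised it on its own. The energies are the RGD1 data set's own, at B3LYP-D3/TZVP; the set assigned each saddle point to its reaction with a trained classifier and reports no path followed from any of them at a DFT level; bond orders and charges are ours, at B3LYP-D3(BJ)/def2-SVP on the data set's geometries. On the two barriers, the blind forecast that channel 1 would have the lower barrier does not hold: the barrier in electronic energy at B3LYP-D3/TZVP in the gas phase (above the reactant as the data set optimised it on its own) on channel 1, 83.5 kcal/mol, and that on channel 2, 83.8 kcal/mol, are about the same.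

Next come the two saddle points, bond by bond. For this, the charges are IAO charges and the bond orders are of Wiberg's kind, in the IAO basis, at B3LYP-D3(BJ)/def2-SVP on the data set's geometries. In channel 2, C5-C9 is further along than C9-C3 at the transition state of channel 2, and C9-C3 is further along than C1-C3 at the transition state of channel 2. Over that whole ring, on average the three forming and breaking bonds stand at 53% of their change in bond order at the transition state of channel 2. In channel 1, at the transition state of channel 1, C5-C9 and C9-H3 are about equally far along, and C9-H3 is further along than C1-C3 at the transition state of channel 1. Here on average the four forming and breaking bonds stand at 54% of their change in bond order at the transition state of channel 1. As to position, the transition state is central in both channels. On how evenly the bonds change, the synchronicity at the transition state of channel 2, 0.80, is smaller than that at the transition state of channel 1, 0.90.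

The charges on the ethene carbons give another contrast between the channels. The calculation places -0.13 e on C5 at the transition state of channel 2 and -0.30 e on C1. The other saddle point shows -0.28 e on C5 at the transition state of channel 1 and -0.31 e on C1.

For the product sides, the reaction energy in electronic energy at B3LYP-D3/TZVP in the gas phase (between the molecules of the two sides, each as the data set optimised it on its own) on channel 1, 33.3 kcal/mol, is higher than that on channel 2, 25.9 kcal/mol.

Back to your question about the barriers: the barrier in electronic energy at B3LYP-D3/TZVP in the gas phase (above the reactant as the data set optimised it on its own) of channel 2 and that of channel 1 lie 0.3 kcal/mol apart, which counts as about the same. As a verdict, channel 1 and channel 2 lie too close to name a winner.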